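Start with the groups in the step as drawn: `CC(C)/[CH:1]=[S+:4]/[O-:6].C[C:5]#[C:3]Br>>CC(C)[C@@H:1]1[S:4][O:6][C:5](C)=[C:3]1Br`. C1 carries an isopropyl group and one hydrogen, and it is double-bonded to S4, which holds O6. Across the triple bond, C3 carries the bromine and C5 carries a methyl group.

The step drawn here, read from left to right, is a 1,3-dipolar cycloaddition of a sulfine (a thiocarbonyl oxide) to an alkyne.

What has to change? Two bonds form, C1-C3 and O6-C5, and the product holds a ring of five atoms: C1, S4, O6, C5 and C3. C1-S4 drops to a single bond, and the triple bond between C3 and C5 becomes the ring double bond.

How high should the climb be? The forecaster judged sulfines to be moderately reactive dipoles with a hard, weakly nucleophilic terminal oxygen. It expected an alkyne with only a bromine and a methyl group to be weakly activated. Alkynes should also add more reluctantly than alkenes, since the linear geometry must bend. The isopropyl group on C1 should hinder only modestly. The bromine on C3 should assist by polarising the triple bond.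

And the energy of the whole step? The forecaster reasoned that losing the weak carbon-sulfur pi bond would make the step clearly downhill. It expected the weak sulfur-oxygen single bond in the ring to temper that, and the loss of the sulfine's delocalised charge should temper it too.

Now for the calculation, and you need its convention: energies are given in electronic energy at ωB97M-V/def2-TZVP//B3LYP-D3(BJ)/def2-SVP in the gas phase, unless something else is named, and a barrier is counted from the separated molecules. The calculation arrives at a barrier in electronic energy above the separated molecules at ωB97M-V/def2-TZVP//B3LYP-D3(BJ)/def2-SVP in the gas phase that comes to 20.1 kcal/mol. On that climb, the blind forecast of 22.0 kcal/mol for the barrier in electronic energy above the separated molecules at ωB97M-V/def2-TZVP//B3LYP-D3(BJ)/def2-SVP in the gas phase lies 1.9 kcal/mol over the calculated value and counts as a hit.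

Is that the only number you could quote for this saddle point? Take the other starting point, and you get a barrier in electronic energy above the complex of the two partners at ωB97M-V/def2-TZVP//B3LYP-D3(BJ)/def2-SVP in the gas phase that comes to 24.7 kcal/mol.

Now keep the geometries and change the method. Side by side, the barrier in electronic energy above the separated molecules in the gas phase, always with the saddle point and the minima on both sides as optimised at B3LYP-D3(BJ)/def2-SVP, comes to 9.5 kcal/mol at B3LYP-D3(BJ)/def2-SVP, 17.1 kcal/mol at PBE0-D3(BJ)/def2-TZVP, 15.5 kcal/mol at ωB97X-D/def2-SVP and 20.1 kcal/mol at ωB97M-V/def2-TZVP. Measured against the geometry's own method, in electronic energy in the gas phase, the change from B3LYP-D3(BJ)/def2-SVP to PBE0-D3(BJ)/def2-TZVP//B3LYP-D3(BJ)/def2-SVP raises the barrier, counted from the separated molecules, by 7.6 kcal/mol. Likewise, in electronic energy in the gas phase, the change from B3LYP-D3(BJ)/def2-SVP to ωB97X-D/def2-SVP//B3LYP-D3(BJ)/def2-SVP raises the barrier, counted from the separated molecules, by 6.0 kcal/mol.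

What does a continuum medium do? Going from the gas phase to a conductor-like polarizable continuum model of acetonitrile at B3LYP-D3(BJ)/def2-SVP, in electronic energy, raises the barrier, counted from the separated molecules, by 3.5 kcal/mol, and going from the gas phase to the SMD (solvation model based on density) continuum model of acetonitrile at B3LYP-D3(BJ)/def2-SVP, in electronic energy, raises the barrier, counted from the separated molecules, by 3.0 kcal/mol. Two further models complete the set: going from the gas phase to a conductor-like polarizable continuum model of toluene at B3LYP-D3(BJ)/def2-SVP, in electronic energy, raises the barrier, counted from the separated molecules, by 1.8 kcal/mol, and going from the gas phase to the SMD (solvation model based on density) continuum model of toluene at B3LYP-D3(BJ)/def2-SVP, in electronic energy, raises the barrier, counted from the separated molecules, by 2.0 kcal/mol.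

Where does the step lead? The path closes with a reaction energy in electronic energy between the minima at the two ends of the path at ωB97M-V/def2-TZVP//B3LYP-D3(BJ)/def2-SVP in the gas phase that comes to -55.2 kcal/mol. The calculation also holds a reaction energy in electronic energy between the separate, relaxed molecules of the two sides at ωB97M-V/def2-TZVP//B3LYP-D3(BJ)/def2-SVP in the gas phase that comes to -59.8 kcal/mol. You also find a reaction energy in electronic energy between the minima at the two ends of the path at B3LYP-D3(BJ)/def2-SVP in the gas phase that comes to -63.9 kcal/mol. The blind forecast of -35.0 kcal/mol for the reaction energy in electronic energy between the separate, relaxed molecules of the two sides at ωB97M-V/def2-TZVP//B3LYP-D3(BJ)/def2-SVP in the gas phase lies 24.8 kcal/mol over the calculated value.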